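`O[CH:5]1[O:2][CH2:6][CH2:7]1>>O[CH:5]=[O:2].[CH2:6]=[CH2:7]`

Of the ring oxygen and the ring methylene group next to the hydroxyl-bearing carbon, is either atom most negative at the transition state of the three places on the path?

The reactant `O[CH:5]1[O:2][CH2:6][CH2:7]1` is a four-membered ring of one oxygen and three carbons, with a hydroxyl group on the carbon beside the ring oxygen. The products are `O[CH:5]=[O:2]` and `[CH2:6]=[CH2:7]`. C5-C7 breaks and C6-O2 breaks. As for the product side, where the path ends, the product molecules lie side by side in one complex.

The IAO charges on the labelled atoms, at B3LYP-D3(BJ)/def2-SVP, in e, each at the reactant end of the path, at the transition state and at the product end: C7 -0.30, -0.43, -0.28; C6 -0.03, -0.04, -0.27; O2 -0.44, -0.56, -0.43; C5 0.30, 0.41, 0.41.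

C7 is the ring methylene carbon bonded to the hydroxyl-bearing carbon, and O2 is the ring oxygen. In the calculation, at the transition state C7 is more negative than at the reactant end of the path, by 0.13 e, and than at the product end, by 0.15 e; at the transition state O2 is more negative than at the reactant end of the path, by 0.12 e, and than at the product end, by 0.13 e.

Both atoms sit next to the carbon that bears the hydroxyl group, and on the way to the transition state C7 and O2 have become more negative by 0.13 e and 0.12 e: the two largest such shifts among the labelled atoms.

C5 is that hydroxyl-bearing carbon, which becomes the carbonyl carbon of the acid as drawn. By the computed charges, the largest shift toward positive charge among the labelled atoms on the way to the transition state is C5's: 0.11 e.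

Once more in the order reactant end of the path, transition state, product end, the bonds that change have these Wiberg orders (IAO basis, at B3LYP-D3(BJ)/def2-SVP): C5-C7 0.97, 0.44, 0.00; C6-O2 0.95, 0.39, 0.00; C6-C7 1.01, 1.30, 2.03; C5-O2 0.93, 1.26, 1.83.

A synchronicity of 1 would mean that the bonds that form or break (C5-C7 and C6-O2) have all gone through the same share of their change in bond order at the transition state; it is 0.97, and the bonds that only change their order are not counted in it.

Reactant end of the path, transition state, product end: in that order, the sum of the Wiberg orders of the changing bonds that end at one atom: C7 (C5-C7 and C6-C7): 1.98, 1.74, 2.03, the transition state's the lowest of the three; O2 (C6-O2 and C5-O2): 1.88, 1.65, 1.83, the transition state's the lowest of the three; C5 (C5-C7 and C5-O2): 1.90, 1.70, 1.83, the transition state's the lowest of the three.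

Of every 100 labelled atoms, in the steps computed for this set as this one was, that have two or more changing bonds and are more negative at the transition state than at either end of the path, the sum of these bonds' orders is lowest at the transition state, by 0.10 or more against both ends, in 95, neither lowest nor highest by that much in 5, and highest in 0; C7 is one of the 95 with the lowest sum at the transition state; O2 is one of the 95 with the lowest sum at the transition state.

The reacting atoms form a ring of four atoms at the transition state, and for the opening of the oxygen ring the calculation gives a barrier of 53.9 kcal/mol in electronic energy above the minimum at the reactant end of the path at ωB97M-V/def2-TZVP//B3LYP-D3(BJ)/def2-SVP in the gas phase.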